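`C[C:2]1(C)[C:4](c2cccc(C#N)c2)=[CH:7][CH2:1][S:6]1(=O)=O`

Two bonds have to break in this step, C2-S6 and C1-S6, and both of them end at the same sulfur: the reaction as drawn is `C[C:2]1(C)[C:4](c2cccc(C#N)c2)=[CH:7][CH2:1][S:6]1(=O)=O>>C[C:2](C)=[C:4](c1cccc(C#N)c1)[CH:7]=[CH2:1].O=[S:6]=O`. As drawn, from left to right, this step is a cheletropic loss of sulfur dioxide from a 3-sulfolene to a diene. What has to be made lies in the carbon chain that links the two breaking bonds: C2-C4 rises to a double bond, C7-C1 rises to a double bond, and C4-C7 drops to a single bond.

The reactant is a five-membered ring of four carbons and one sulfur. S6 bears two oxygens, and it leaves with both of them as sulfur dioxide. C2 carries two methyl groups and is bonded to S6 and to C4. C4 carries a benzene ring with a cyano group meta to the point of attachment, and it is drawn double to C7. C7 bears one hydrogen and is joined to C1, and C1 is a methylene carbon bonded to S6. In the product, C2, C4, C7 and C1 form an open chain with two double bonds, the two methyl groups on C2, the same benzene ring on C4, and C1 as a methylene end. The cyano group and the two methyl groups take no part in the bonds that change.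

What the drawing leaves open is how high the path climbs, and where on it the transition state stands. What follows rests on a computed path. The level is B3LYP-D3(BJ)/def2-SVP in the gas phase, the energies are given in electronic energy and a barrier is counted from the minimum at the reactant end of the path, unless something else is named. By bond order is meant the Wiberg bond order in the IAO basis.

Where does the transition state lie? The transition state lies at 47% of the stretch of the path in which the bonds change. S6 is the atom to watch there: once 47% of the stretch of the path in which the bonds change lies behind, the electronic energy at B3LYP-D3(BJ)/def2-SVP in the gas phase has come to 21.5 kcal/mol above the minimum at the reactant end of the path; C2-S6 measures 2.29 Å (bond order 0.34), C1-S6 measures 2.38 Å (0.31).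

How high is the barrier? The climb comes out as a 21.5 kcal/mol barrier above the minimum at the reactant end of the path, in electronic energy at B3LYP-D3(BJ)/def2-SVP in the gas phase. Beside it stands a 35.0 kcal/mol barrier above the minimum at the reactant end of the path, in electronic energy at ωB97M-V/def2-TZVP//B3LYP-D3(BJ)/def2-SVP in the gas phase.

How far have the two breaking bonds come at the transition state? At the transition state the two breaking bonds stand, on average, at 57% of their change in bond order; under 40% counts as early and over 60% as late, so it is central; the per cent of the stretch measures something else, the place on the way. The path has a single stage.

C2-S6 and C1-S6 are the bonds to look at here: once 97% of the stretch of the path in which the bonds change lies behind, the electronic energy at B3LYP-D3(BJ)/def2-SVP in the gas phase has come to 11.1 kcal/mol above the minimum at the reactant end of the path; C2-S6 measures 2.72 Å (bond order 0.08), C1-S6 measures 2.93 Å (0.05). From the point at 97% of that stretch the energy has 9.0 kcal/mol yet to fall to the minimum at the product end of the path. The calculation gives a reaction energy of 2.1 kcal/mol between the minima at the two ends of the path, in electronic energy at B3LYP-D3(BJ)/def2-SVP in the gas phase. This step's reaction energy is better taken from ωB97M-V/def2-TZVP, which on the same geometries gives +13.9 kcal/mol.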